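`Clc1ccc([N:8]=[N+:7]=[N-:5])cc1.CC(=O)O[CH:4]=[CH2:3]`

The chlorophenyl ring sits on N8 of the azide and the acetate oxygen sits on C4 of the alkene, as drawn in `Clc1ccc([N:8]=[N+:7]=[N-:5])cc1.CC(=O)O[CH:4]=[CH2:3]>>CC(=O)O[C@H:4]1[N:8](c2ccc(Cl)cc2)[N:7]=[N:5][CH2:3]1`. N7 stands in the middle of the azide chain, and N5 at its far end carries no group at all. C3 is a plain methylene end. N8-C4 and N5-C3 are the two bonds that form. C4-C3 drops to a single bond, and so does N8-N7. The product as drawn holds a five-membered ring, with the acetate on one ring carbon and the chlorophenyl ring on one ring nitrogen.

As drawn, from left to right, this step is a 1,3-dipolar cycloaddition of an azide to an alkene.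

The forecaster reasoned that the acetate oxygen should push only weakly on the alkene, because the carbonyl would pull on its lone pair. The forecaster judged the height of the barrier from that weak push. For the overall energy it reasoned that the two new ring bonds should outweigh the two lost pi bonds and the linear conjugation of the azide. It expected the energy release to be trimmed because the conjugation of the ester with the alkene would be given up.

For the energies, here the level is ωB97M-V/def2-TZVP//B3LYP-D3(BJ)/def2-SVP in the gas phase, energies are told in electronic energy and a barrier is measured from the separated molecules, save where something else is named. The climb from the two free molecules comes out as a 16.7 kcal/mol barrier in electronic energy above the separated molecules at ωB97M-V/def2-TZVP//B3LYP-D3(BJ)/def2-SVP in the gas phase. The blind forecast of 22.0 kcal/mol for the barrier in electronic energy above the separated molecules at ωB97M-V/def2-TZVP//B3LYP-D3(BJ)/def2-SVP in the gas phase was 5.3 kcal/mol too high.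

That is one starting point for the count. The other is the complex of the two partners, and from there the same saddle point carries a 23.4 kcal/mol barrier in electronic energy above the complex of the two partners at ωB97M-V/def2-TZVP//B3LYP-D3(BJ)/def2-SVP in the gas phase. Counted from the complex of the two partners the barrier in electronic energy at B3LYP-D3(BJ)/def2-SVP in the gas phase is 8.5 kcal/mol higher than counted from the separated molecules. One caution: in a basis of this size each partner borrows the other's basis functions once the two are close, which lowers the complex and the transition state by a few kcal/mol against the separated molecules (basis-set superposition).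

Now keep the structures as they are and change the method. Level after level on the same structures (the saddle point and the minima on both sides, from B3LYP-D3(BJ)/def2-SVP), the barrier in electronic energy above the separated molecules in the gas phase reads 10.3 kcal/mol at B3LYP-D3(BJ)/def2-SVP, 13.5 kcal/mol at M06-2X/6-31G(d), 19.2 kcal/mol at M06-2X/def2-TZVP and 16.7 kcal/mol at ωB97M-V/def2-TZVP. Take the shifts one at a time. Set against B3LYP-D3(BJ)/def2-SVP, M06-2X/6-31G(d)//B3LYP-D3(BJ)/def2-SVP raises the barrier, counted from the separated molecules, by 3.2 kcal/mol; both barriers are in electronic energy in the gas phase. Next in line, set against B3LYP-D3(BJ)/def2-SVP, M06-2X/def2-TZVP//B3LYP-D3(BJ)/def2-SVP raises the barrier, counted from the separated molecules, by 8.9 kcal/mol; both barriers are in electronic energy in the gas phase.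

Solvent comes last: going from the gas phase to a conductor-like polarizable continuum model of acetonitrile at B3LYP-D3(BJ)/def2-SVP, in electronic energy, raises the barrier, counted from the separated molecules, by 1.8 kcal/mol. With a second continuum treatment of that solvent, going from the gas phase to the SMD (solvation model based on density) continuum model of acetonitrile at B3LYP-D3(BJ)/def2-SVP, in electronic energy, moves the barrier, counted from the separated molecules, by 0.1 kcal/mol: the two values count as about the same. Swapping the solvent, going from the gas phase to the SMD (solvation model based on density) continuum model of toluene at B3LYP-D3(BJ)/def2-SVP, in electronic energy, moves the barrier, counted from the separated molecules, by 0.2 kcal/mol: the two values count as about the same.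

Where does the step lead? The step ends in a reaction energy of -34.8 kcal/mol in electronic energy between the separate, relaxed molecules of the two sides at ωB97M-V/def2-TZVP//B3LYP-D3(BJ)/def2-SVP in the gas phase. The blind forecast of -30.0 kcal/mol for the reaction energy in electronic energy between the separate, relaxed molecules of the two sides at ωB97M-V/def2-TZVP//B3LYP-D3(BJ)/def2-SVP in the gas phase was 4.8 kcal/mol too high. The path has a reaction energy of -28.1 kcal/mol in electronic energy between the minima at the two ends of the path at ωB97M-V/def2-TZVP//B3LYP-D3(BJ)/def2-SVP in the gas phase. The calculation shows a reaction energy of -22.9 kcal/mol in electronic energy between the minima at the two ends of the path at B3LYP-D3(BJ)/def2-SVP in the gas phase.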